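Note to self, reacting atoms and their neighbours come straight from the drawing: `COC(=O)[C:8]1=[C:1](c2ccncc2)[C@@H:7]2O[C@H:6]1[CH:9]=[CH:2]2>>COC(=O)[c:8]1[c:1](-c2ccncc2)[cH:7]o[cH:6]1.[CH:2]#[CH:9]`. C6 and C7 each carry one hydrogen and the bridging oxygen. Their ring neighbours C8 and C1 hold the substituents: a methyl ester on C8, and on C1 a pyridine ring, joined through the carbon opposite its nitrogen. C9 and C2 carry one hydrogen each and no substituent.

The step drawn here, read from left to right, is a retro-Diels-Alder loss of an alkyne from a 7-oxanorbornadiene to a furan.

The left side is one bicyclic molecule, `COC(=O)[C:8]1=[C:1](c2ccncc2)[C@H:7]2[CH:2]=[CH:9][C@@H:6]1O2`. The oxygen bridges C6 and C7, and two carbon links join those same atoms as well: one runs through C8 and C1, which share a double bond, and the other through C9 and C2, which also share a double bond. The right side is two separate molecules. The furan `COC(=O)[c:8]1[cH:6]o[cH:7][c:1]1-c1ccncc1` is a five-membered ring with one oxygen. Its carbons are C6, C7, C1 and C8. The alkyne `[CH:2]#[CH:9]` is made up of C2 and C9 alone.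

Two bonds break: C7-C2 and C6-C9. No two atoms that were apart on the left are joined on the right. The new bonding lies between atoms that are already neighbours. With the furan drawn with localised bonds, C7-C1 rises to a double bond and C8-C6 rises to a double bond, while C1-C8 drops to a single bond. C9-C2 rises to a triple bond.

A reaction energy is the difference between the separate, relaxed molecules of the two sides; both levels are run on one set of geometries, from B3LYP-D3(BJ)/def2-SVP; all energies are electronic energies in the gas phase.

For this step the calculation gives a reaction energy of 12.9 kcal/mol at B3LYP/def2-SVP and of 18.9 kcal/mol at B3LYP-D3(BJ)/def2-SVP: a shift of +6.0 kcal/mol.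

In this class, with 242 steps counted, the median shift is +7.0 kcal/mol and eight of ten fall between +5.5 kcal/mol and +10.2 kcal/mol; among those counted, this step lies inside that span.

Given a further step of the class, add 7.0 kcal/mol to its reaction energy at B3LYP/def2-SVP to estimate the one at B3LYP-D3(BJ)/def2-SVP, give or take 3.2 kcal/mol, that span's farthest reach from its median; that margin is on the change of level alone.

Applied to this step, the rule turns 12.9 kcal/mol into 19.9 kcal/mol (plus 7.0 kcal/mol); the calculation at B3LYP-D3(BJ)/def2-SVP has 18.9 kcal/mol; the difference, 1.0 kcal/mol, is inside the margin.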